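`CC(C)(C)[c:1]1[n:2][n:5](C)[c:7](=O)[o:3]1`

Study notes on one step. A tert-butyl group sits on C1, a methyl group on N5 and a carbonyl oxygen on C7 in the reaction as drawn, `CC(C)(C)[c:1]1[n:2][n:5](C)[c:7](=O)[o:3]1>>CC(C)(C)[C:1]#[N+:2][N-:5]C.O=[C:7]=[O:3]`. As drawn, from left to right, this step is a loss of carbon dioxide from a 1,3,4-oxadiazol-2(3H)-one to a nitrile imine.

The reactant, `C[n:5]1[n:2][c:1](C(C)(C)C)[o:3][c:7]1=O`, is a single five-membered ring of two carbons, two nitrogens and one oxygen. Going round it from the carbon with the tert-butyl group gives C1, N2, N5, C7, O3, and back to C1. C1 is drawn with a double bond to N2 and a single bond to O3. N5 has three single bonds: to N2, to C7 and to its methyl carbon. N2 has only its two ring neighbours. C7 stands between N5 and O3 and holds the carbonyl oxygen outside the ring. O3 is the ring oxygen, with single bonds to C1 and C7.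

Two bonds break, C1-O3 and N5-C7. Both are ring bonds, and cutting both opens the ring in two places, which gives two separate molecules and no new bond between separate atoms. C7 and O3 leave with the carbonyl oxygen as `O=[C:7]=[O:3]`, and C7-O3 rises to a double bond. The other product is the open chain `C[N-:5][N+:2]#[C:1]C(C)(C)C`, where C1-N2 rises to a triple bond. C1 now bears only the tert-butyl group and N2, N2 carries a formal positive charge, and N5 carries a formal negative charge beside its methyl group.

The geometries come from B3LYP-D3(BJ)/def2-SVP; the barriers, electronic energies in the gas phase, count from the reactant at its lowest located minimum. This step's barrier reads 53.3 kcal/mol at B3LYP/def2-SVP and 53.4 kcal/mol at B3LYP-D3(BJ)/def2-SVP, a move by +0.1 kcal/mol. Its class, 54 steps computed alike, has a median of +0.1 kcal/mol for that change, with eight of ten from -0.1 kcal/mol to +0.2 kcal/mol: this step lies inside that span. Between B3LYP/def2-SVP and B3LYP-D3(BJ)/def2-SVP the class's median move is small, +0.1 kcal/mol: on a next step of this class computed alike it is the allowance that counts: 0.2 kcal/mol around the barrier at B3LYP/def2-SVP with the median added, as in eight of ten or more of these steps. For this step the sum is 53.4 kcal/mol and the barrier at B3LYP-D3(BJ)/def2-SVP 53.4 kcal/mol: 0.0 kcal/mol apart, within the allowance; with nothing added the two barriers lie 0.1 kcal/mol apart; this step is itself among the 54 steps counted.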